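In `C[N:8](O)[CH3:4].N[CH:9]=[CH2:3]>>C[N:8](O)[CH:9](N)[CH2:3][CH3:4]`, C4-C3 and N8-C9 have to be made and C4-N8 has to be broken: how high is the barrier for that step?

The bonds that change in this step: a carbon-carbon bond forms, a carbon-nitrogen bond forms, a carbon-nitrogen bond breaks and a carbon-carbon double bond becomes a single bond; the members of its class, steps that start from two molecules, drawn from a public data set and recomputed here, share this pattern. Of a structure only the changing bonds, and which of them have an atom in common, decide on membership; 10 non-hydrogen atoms is the largest member's size.

Take the two molecules in turn. The first is a hydroxylamine, `C[N:8]([CH3:4])O`: its nitrogen, N8, carries a hydroxyl group and two methyl groups, and C4 is the carbon of one of those methyl groups. The second is vinylamine, `[CH2:3]=[CH:9]N`: C9 carries an amino group and one hydrogen and is double-bonded to C3, the methylene end of the alkene. Neither molecule carries a formal charge as drawn. The methyl carbon C4 is lost from N8 and bonds to C3, and N8 bonds to C9, the carbon with the amino group. C9-C3 drops to a single bond. At the saddle point the reacting atoms C4, N8, C9 and C3 form a ring of four atoms. The product, `[CH3:4][CH2:3][CH:9](N)[N:8](C)O`, has a new ethyl group made of C3 and C4 on C9; C9 now bears that group, the amino group, N8 and one hydrogen, and N8 bears the hydroxyl group, one methyl group and C9.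

Gas phase, electronic energies, barriers from the separated molecules; the geometries come from B3LYP-D3(BJ)/def2-SVP. This step's barrier is 75.9 kcal/mol at B3LYP-D3(BJ)/def2-SVP and 80.6 kcal/mol at ωB97M-V/def2-TZVP: it moves by +4.7 kcal/mol. The class's own record, 217 steps computed alike: a median move of +3.7 kcal/mol, eight of ten from +2.1 kcal/mol to +5.5 kcal/mol: this step lies inside that span. For a next step computed alike expect the barrier at ωB97M-V/def2-TZVP within 1.8 kcal/mol of its barrier at B3LYP-D3(BJ)/def2-SVP plus the class's median: the sum lay that near in eight of ten or more of the steps counted. Left as it stands, this step's 75.9 kcal/mol at B3LYP-D3(BJ)/def2-SVP lies 4.7 kcal/mol from its barrier at ωB97M-V/def2-TZVP; the sum with the median, 79.6 kcal/mol, is 1.0 kcal/mol off, within the allowance. This step is one of the 217 steps counted.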